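`[N-:7]=[N+:2]=[O:6].CC(=O)c1ccc([C:8]#[C:4]C)cc1`

The bonds to be made are O6-C4 and N7-C8, in `[N-:7]=[N+:2]=[O:6].CC(=O)c1ccc([C:8]#[C:4]C)cc1>>CC(=O)c1ccc(-[c:8]2[n:7][n:2][o:6][c:4]2C)cc1`. As drawn, from left to right, this step is a 1,3-dipolar cycloaddition of nitrous oxide to an alkyne. On the left stand two molecules. The first, `[N-:7]=[N+:2]=[O:6]`, is a chain of three atoms with N2 in the middle, N7 at one end and O6 at the other. As drawn, N2 carries a positive formal charge and N7 a negative one. The second, `C[C:4]#[C:8]c1ccc(C(C)=O)cc1`, holds a carbon-carbon triple bond between C4 and C8. C4 bears a methyl group. C8 bears a benzene ring, and that ring carries an acetyl group at the position para to C8.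

No atom is lost on the way to the right side. There, O6 is bonded to C4 and N7 is bonded to C8, so the chain and the two carbons close a ring. Its five atoms, going round, are C8, N7, N2, O6 and C4. The methyl group remains on C4 and the substituted benzene ring remains on C8. The acetyl group stands outside the ring and keeps its place on the benzene ring. The formal charges drawn on N2 and N7 have gone from the right side.

What the drawing leaves open is where the transition state lies on the path and how high it stands. For the energies that come, unless something else is named, an energy here is an electronic energy at B3LYP-D3(BJ)/def2-SVP in the gas phase and a barrier is counted from the complex of the two partners. For the bonds, the bond orders are of Wiberg's kind, in the IAO basis and the charges are IAO charges. The path has a single stage.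

Where does the transition state lie? 32% of the stretch of the path in which the bonds change lies before the transition state. And how far have the two forming bonds come there? Early or late is judged here by the bond orders: on average the two forming bonds have come 26% of their way at the transition state (early under 40%, late over 60%), which makes it early; the place on the way, in per cent of the stretch, is a second measure. How high does it stand? In the calculation, the saddle point carries a barrier of 29.2 kcal/mol at B3LYP-D3(BJ)/def2-SVP in the gas phase, in electronic energy, above the complex of the two partners. Beside it stands a barrier of 33.1 kcal/mol at ωB97M-V/def2-TZVP//B3LYP-D3(BJ)/def2-SVP in the gas phase, in electronic energy, above the complex of the two partners.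

The atoms to look at next are O6, C4, N7 and C8. At 48% of the stretch of the path in which the bonds change, the electronic energy at B3LYP-D3(BJ)/def2-SVP in the gas phase is 24.8 kcal/mol above the complex of the two partners, with O6-C4 at 1.99 Å (bond order 0.46), N7-C8 at 1.88 Å (0.60). Again the atoms to look at are O6 and C4, then N7 and C8. At 99% of that stretch the energy is -29.7 kcal/mol, with O6-C4 at 1.40 Å (bond order 1.10), N7-C8 at 1.43 Å (1.17). The point at 99% of that stretch is not the path's end: its energy stands 10.1 kcal/mol above the minimum at the product end of the path. The calculation finds a -39.8 kcal/mol reaction energy at B3LYP-D3(BJ)/def2-SVP in the gas phase, in electronic energy, between the minima at the two ends of the path.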